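The bonds to be made and broken stand in the drawn reaction `C[c:3]1[n:6][n:8](C#N)[c:1](=O)[o:9]1>>C[C:3]#[N+:6][N-:8]C#N.O=[C:1]=[O:9]`. The step drawn here, read from left to right, is a loss of carbon dioxide from a 1,3,4-oxadiazol-2(3H)-one to a nitrile imine. C3-O9 and N8-C1 break, and the drawing holds no new bond between atoms that start apart. The reactant is a neutral five-membered ring of C3, N6, N8, C1 and O9. C3 carries a methyl group, N8 a cyano group, and C1 a carbonyl oxygen outside the ring. The two breaks open this ring and divide it into two molecules. One product is the open chain built on C3, N6 and N8, neutral overall, with a formal positive charge on N6 and a formal negative charge on N8; the methyl group stands at its C3 end and the cyano group at its N8 end. The other product is carbon dioxide, in which C1 is bonded to its carbonyl oxygen and to O9. C3-N6 rises to a triple bond, and C1-O9 rises to a double bond. By reaction energy is meant the difference between the separate, relaxed molecules of the two sides; one set of geometries, optimised at B3LYP-D3(BJ)/def2-SVP, serves both levels; the energies are electronic, in the gas phase. From M06-2X/def2-TZVP to ωB97M-V/def2-TZVP this step's reaction energy goes from 32.5 kcal/mol to 35.8 kcal/mol: the reaction energy shifts by +3.3 kcal/mol. Among the 111 steps counted for this class, the median shift is +2.5 kcal/mol, with eight of ten between +1.6 kcal/mol and +3.8 kcal/mol; among those counted, this step lies inside that span. For a further step of this class, its reaction energy at M06-2X/def2-TZVP plus 2.5 kcal/mol stands for the one at ωB97M-V/def2-TZVP, give or take 1.3 kcal/mol (how far the span above reaches from its median); that margin is on the change of level alone. On this step: 32.5 kcal/mol plus 2.5 kcal/mol gives 35.0 kcal/mol; the calculation at ωB97M-V/def2-TZVP has 35.8 kcal/mol; the difference, 0.8 kcal/mol, is inside the margin.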